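Let us start with what stands around the reacting atoms, with the whole change on the board: `C[N:8]([SiH3:3])[C:7](c1cccc([N+](=O)[O-])c1)=[O:1]>>C/[N:8]=[C:7](\c1cccc([N+](=O)[O-])c1)[O:1][SiH3:3]`. On the left, N8 carries a methyl group and the silyl group, and it is bonded to C7. C7 carries O1 as a carbonyl oxygen and a benzene ring with a nitro group in the meta position. On the right, the silyl group is bonded to O1, and N8 keeps its methyl group.

The step drawn here, read from left to right, is a 1,3-shift of a silyl group from nitrogen to oxygen.

Si3-O1 forms and Si3-N8 breaks. N8-C7 rises to a double bond, and C7-O1 drops to a single bond.

How high is the climb, and where does it end? Let us hear what a forecaster would say from the structures alone. The forecaster pictured silicon bonded to both N8 and O1 at the saddle point. The forecaster reasoned that silicon tolerated a further neighbour well. It reasoned that the small silyl group would offer no hindrance, and that the barrier should be accessible. The forecaster judged that the silicon-oxygen bond should be stronger than the silicon-nitrogen bond. It argued that the amide would lose its donation from nitrogen into the carbonyl. The forecaster expected the product to repay part of that loss. It expected the nitro-substituted ring to reduce what was given up. The forecaster concluded that the step should run downhill, with the silicon-oxygen bond deciding the balance.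

Now we need numbers, so we fix our terms: unless something else is named, an energy here is an electronic energy at ωB97M-V/def2-TZVP on geometries from B3LYP-D3(BJ)/def2-SVP in the gas phase, and a barrier is counted from the reactant at its lowest located minimum. The saddle point comes out with a barrier of 10.7 kcal/mol in electronic energy above the reactant at its lowest located minimum at ωB97M-V/def2-TZVP//B3LYP-D3(BJ)/def2-SVP in the gas phase. The blind forecast of 24.0 kcal/mol for the barrier in electronic energy above the reactant at its lowest located minimum at ωB97M-V/def2-TZVP//B3LYP-D3(BJ)/def2-SVP in the gas phase came out 13.3 kcal/mol too high.

Next we vary the level of theory. Keeping the structures of the saddle point and of the minima on both sides as B3LYP-D3(BJ)/def2-SVP gave them, the barrier in electronic energy above the reactant at its lowest located minimum in the gas phase is 12.4 kcal/mol at B3LYP-D3(BJ)/def2-SVP, 11.4 kcal/mol at B3LYP-D3(BJ)/6-31G(d), 14.1 kcal/mol at M06-2X/6-311+G(d,p), 11.8 kcal/mol at ωB97X-D/def2-TZVP and 10.7 kcal/mol at ωB97M-V/def2-TZVP. Against the geometry's own level, in electronic energy in the gas phase, the change from B3LYP-D3(BJ)/def2-SVP to B3LYP-D3(BJ)/6-31G(d)//B3LYP-D3(BJ)/def2-SVP moves the barrier, counted from the reactant at its lowest located minimum, by 1.0 kcal/mol, which counts as about the same. The second comparison is this one: in electronic energy in the gas phase, the change from B3LYP-D3(BJ)/def2-SVP to M06-2X/6-311+G(d,p)//B3LYP-D3(BJ)/def2-SVP raises the barrier, counted from the reactant at its lowest located minimum, by 1.7 kcal/mol. The third closes the series: in electronic energy in the gas phase, the change from B3LYP-D3(BJ)/def2-SVP to ωB97X-D/def2-TZVP//B3LYP-D3(BJ)/def2-SVP moves the barrier, counted from the reactant at its lowest located minimum, by 0.6 kcal/mol, which counts as about the same.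

We turn to the continuum media: going from the gas phase to a conductor-like polarizable continuum model of acetonitrile at B3LYP-D3(BJ)/def2-SVP, in electronic energy, moves the barrier, counted from the reactant at its lowest located minimum, by 0.4 kcal/mol, which counts as about the same. A second model of that medium comes next: going from the gas phase to the SMD (solvation model based on density) continuum model of acetonitrile at B3LYP-D3(BJ)/def2-SVP, in electronic energy, moves the barrier, counted from the reactant at its lowest located minimum, by 0.1 kcal/mol, which counts as about the same. Then we take the other medium: going from the gas phase to a conductor-like polarizable continuum model of toluene at B3LYP-D3(BJ)/def2-SVP, in electronic energy, moves the barrier, counted from the reactant at its lowest located minimum, by 0.2 kcal/mol, which counts as about the same. Its second model completes the set: going from the gas phase to the SMD (solvation model based on density) continuum model of toluene at B3LYP-D3(BJ)/def2-SVP, in electronic energy, moves the barrier, counted from the reactant at its lowest located minimum, by 0.0 kcal/mol, which counts as about the same.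

Where does the step lead? The path ends with a reaction energy of 3.1 kcal/mol in electronic energy between the minima at the two ends of the path at ωB97M-V/def2-TZVP//B3LYP-D3(BJ)/def2-SVP in the gas phase. The calculation also has a reaction energy of 4.8 kcal/mol in electronic energy between the minima at the two ends of the path at B3LYP-D3(BJ)/def2-SVP in the gas phase. The two sides show a reaction energy of 3.2 kcal/mol in electronic energy between the separate, relaxed molecules of the two sides at ωB97M-V/def2-TZVP//B3LYP-D3(BJ)/def2-SVP in the gas phase. The blind forecast of -3.0 kcal/mol for the reaction energy in electronic energy between the separate, relaxed molecules of the two sides at ωB97M-V/def2-TZVP//B3LYP-D3(BJ)/def2-SVP in the gas phase came out 6.2 kcal/mol too low.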